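I start with the drawing. The anion is `Clc1ccccc1[C:3]1([C:9](=[O:1])[N-:5][Br:6])CC1`. The molecule holds a three-membered carbon ring. C3 is a member of that ring, and it also carries a benzene ring with a chlorine on the carbon next to the point of attachment. C3 is also bonded to C9. C9 is a carbonyl carbon, double-bonded to O1 and single-bonded to N5. N5 carries the formal negative charge, and it is bonded to Br6.

Now the step as drawn: `Clc1ccccc1[C:3]1([C:9](=[O:1])[N-:5][Br:6])CC1>>Clc1ccccc1[C:3]1([N:5]=[C:9]=[O:1])CC1.[Br-:6]`. The step drawn here, read from left to right, is a Hofmann rearrangement of an N-haloamide anion to an isocyanate and a halide ion.

I read off the changes. C3-N5 forms. C3-C9 breaks. N5-Br6 breaks. So two bonds break and one forms. C9 stays on N5 and O1, and C9-N5 rises to a double bond. Br6 leaves as the bromide ion. The three-membered ring and the chlorinated benzene ring stay as drawn. C3 trades its partner: C9 out, N5 in.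

That fixes what has to move. It leaves open how the move runs. I will walk the path from the reactant end and ask at each place. What follows is electronic energy at B3LYP-D3(BJ)/ma-def2-SVP (with p functions on hydrogen) in a conductor-like polarizable continuum model of water, with each barrier counted from the minimum at the reactant end of the path, wherever nothing else is named; the geometries were optimised in that medium too. By bond order is meant the Wiberg bond order in the IAO basis, by charge the IAO charge.

I begin with N5, the atom that holds Br6 and must reach C3. In the calculation, the point at 1% of the stretch of the path in which the bonds change has an electronic energy at B3LYP-D3(BJ)/ma-def2-SVP (with p functions on hydrogen) in a conductor-like polarizable continuum model of water of 5.3 kcal/mol above the minimum at the reactant end of the path, with 2.36 Å for C3-N5 (bond order 0.03), 1.58 Å for C3-C9 (0.85), 2.10 Å for N5-Br6 (0.85).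

Where does the transition state lie on this stretch? The transition state comes at 38% of the stretch of the path in which the bonds change. How high does it stand? The calculation gives a 15.2 kcal/mol barrier at B3LYP-D3(BJ)/ma-def2-SVP (with p functions on hydrogen) in a conductor-like polarizable continuum model of water, in electronic energy, above the minimum at the reactant end of the path. Beside it stands a 19.7 kcal/mol barrier at ωB97M-V/def2-TZVP//B3LYP-D3(BJ)/ma-def2-SVP (with p functions on hydrogen) in a conductor-like polarizable continuum model of water, in electronic energy, above the minimum at the reactant end of the path.

How far have the three drawn bonds come there on average? At the transition state the three forming and breaking bonds stand, on average, at 43% of their change in bond order; under 40% counts as early and over 60% as late, so it is central; the per cent of the stretch measures something else, the place on the way. Which of N5-Br6 and C3-N5 has come further at that place? At the transition state, C3-N5 is less advanced than N5-Br6. And N5-Br6 against C3-C9? At the transition state, N5-Br6 is further along than C3-C9.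

Do N5-Br6 and C3-N5 change together, or one after the other? Along the path N5-Br6 changes before C3-N5. Where along the stretch does each of the three bonds reach the middle of its change? N5-Br6 has made half of its change by 32% of the stretch of the path in which the bonds change, C3-C9 has made half of its change by 46% of that stretch, and C3-N5 has made half of its change by 53% of that stretch. The path has a single stage.

Now I turn to C3-N5, with C9 and Br6 in view. On the calculation's path, the point at 99% of the stretch of the path in which the bonds change has an electronic energy at B3LYP-D3(BJ)/ma-def2-SVP (with p functions on hydrogen) in a conductor-like polarizable continuum model of water of 26.1 kcal/mol below the minimum at the reactant end of the path, with 1.49 Å for C3-N5 (bond order 0.88), 2.16 Å for C3-C9 (0.05), 3.17 Å for N5-Br6 (0.01). The path goes on beyond the point at 99% of that stretch: the energy there is still 15.7 kcal/mol above the minimum at the product end of the path. For the step, the calculation finds a -41.8 kcal/mol reaction energy at B3LYP-D3(BJ)/ma-def2-SVP (with p functions on hydrogen) in a conductor-like polarizable continuum model of water, in electronic energy, between the minima at the two ends of the path.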